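`N[C@H:2]1[C:7](=O)[CH2:5][CH2:9]1`

Four carbons make up the ring in which everything happens: C2, C7, C5 and C9. In `N[C@H:2]1[C:7](=O)[CH2:5][CH2:9]1` they are the four-membered ring itself, with the amino group on C2 and the carbonyl oxygen on C7, and at the saddle point the reacting atoms again form a ring of four. The step is `N[C@H:2]1[C:7](=O)[CH2:5][CH2:9]1>>N[CH:2]=[CH2:9].O=[C:7]=[CH2:5]`.

Reading the drawing forward, two opposite ring bonds go. C2-C7 breaks, which parts the amine-bearing carbon from the carbonyl carbon. C5-C9 breaks, which parts the two methylene groups. The two ring bonds that stay are the ones that tie each fragment together. C2-C9 rises to a double bond and gives `C=CN`. C5-C7 rises to a double bond and gives `[CH2:5]=[C:7]=O`, where C7 now carries two double bonds, one to oxygen and one to C5. One ring becomes two small unsaturated molecules.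

For somebody who wants to know what such a cleavage costs, the questions are simple. How high is the climb to the saddle point? Where do the two fragments end up in energy against the ring? And how much does either number move when the same structures are handed to another level?

A word on the convention: what follows is electronic energy at B3LYP-D3(BJ)/def2-SVP in the gas phase wherever nothing else is named, with each barrier counted from the minimum at the reactant end of the path. For the climb the calculation gives a barrier of 52.2 kcal/mol in electronic energy above the minimum at the reactant end of the path at B3LYP-D3(BJ)/def2-SVP in the gas phase. For the far side of the path it gives a reaction energy in electronic energy between the minima at the two ends of the path at B3LYP-D3(BJ)/def2-SVP in the gas phase that comes to 15.8 kcal/mol.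

Next comes the same method with its dispersion term taken away. Here the calculation gives a barrier of 52.8 kcal/mol in electronic energy above the minimum at the reactant end of the path at B3LYP/def2-SVP//B3LYP-D3(BJ)/def2-SVP in the gas phase. As for the size of that change, at B3LYP-D3(BJ)/def2-SVP, in electronic energy, the D3(BJ) dispersion term moves the barrier, counted from the minimum at the reactant end of the path, by 0.6 kcal/mol, which counts as about the same. For the two fragments against the ring it gives a reaction energy in electronic energy between the minima at the two ends of the path at B3LYP/def2-SVP//B3LYP-D3(BJ)/def2-SVP in the gas phase that comes to 14.6 kcal/mol.

The third level changes both method and basis set. For the climb the calculation gives a barrier of 56.2 kcal/mol in electronic energy above the minimum at the reactant end of the path at ωB97M-V/def2-TZVP//B3LYP-D3(BJ)/def2-SVP in the gas phase. Set against the starting level, going from B3LYP-D3(BJ)/def2-SVP to ωB97M-V/def2-TZVP//B3LYP-D3(BJ)/def2-SVP, in electronic energy in the gas phase, raises the barrier, counted from the minimum at the reactant end of the path, by 4.0 kcal/mol. For the products the calculation then gives a reaction energy in electronic energy between the minima at the two ends of the path at ωB97M-V/def2-TZVP//B3LYP-D3(BJ)/def2-SVP in the gas phase that comes to 18.1 kcal/mol.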